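`N/[CH:2]=[CH:6]/[N:5]=[CH2:1]`

How far is the barrier of this step corrected, and what margin do I keep on a further step of the same class?

Start with the ring of four atoms in which the bonds change at the saddle point, C1, C2, C6 and N5, and with the reaction that holds it: `N/[CH:2]=[CH:6]/[N:5]=[CH2:1]>>N[CH:2]1[CH2:1][N:5]=[CH:6]1`. A carbon-carbon bond forms, a carbon-nitrogen single bond becomes a double bond, a carbon-carbon double bond becomes a single bond and a carbon-nitrogen double bond becomes a single bond: this step and the other members of its class, steps that start from one molecule, taken from a public data set and computed anew, share this pattern of bonds. In the steps of one class the same bonds change and the same ones share an atom; the members have at most 10 non-hydrogen atoms.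

The reactant is an open chain of five non-hydrogen atoms: an amino group on C2, then the C6-C2 double bond, then N5, then the C1-N5 double bond that ends in a methylene group. C2 bears one hydrogen besides the amino group, C6 bears one hydrogen and is joined to N5, N5 bears no hydrogen, and C1 bears two. The amino group and N5 are drawn trans across the C6-C2 double bond. The four reacting atoms are linked in a line, C2, C6, N5, C1, and the new bond joins the two ends of that line, so C2-C1 forms. C6-C2 drops to a single bond, C6-N5 rises to a double bond, and C1-N5 drops to a single bond. The product is a ring whose one double bond joins C6 and N5, and the amino group now stands on a ring carbon, C2, bonded to C1.

In this class one molecule passes through the saddle point; level, geometries and harmonic frequencies: B3LYP-D3(BJ)/def2-SVP, gas phase; both barriers count from the minimum at the reactant end of the path. The energy that vibrations keep at absolute zero, the zero-point energy, differs between starting point and saddle point: that difference is added to the electronic barrier. With zero-point energy the barrier of this step reads 33.9 kcal/mol, in electronic energy 34.5 kcal/mol: they differ by the correction, -0.6 kcal/mol. Over 190 counted steps of the class: a median correction of -0.9 kcal/mol, -1.7 kcal/mol to -0.4 kcal/mol for four in five; this step's correction lies inside that range. With only the electronic barrier of a further step in hand: take off 0.9 kcal/mol, keep 0.8 kcal/mol as margin; at least four of five counted steps lay inside. Applied here the rule yields 33.6 kcal/mol, the calculation 33.9 kcal/mol; that leaves 0.3 kcal/mol, which is inside the margin.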